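Fluorine sits on or next to the reacting carbons in `O=[C:6]=[CH:9]F.FC(F)[CH:3]=[O:4]>>O=[C:6]1[C@H:9](F)[C@H:3](C(F)F)[O:4]1`. The left partner is a fluoroketene: C9 carries one fluorine and one hydrogen and is double-bonded to C6, which is also double-bonded to an oxygen that carries no label. The right partner is an aldehyde: C3 carries one hydrogen and a difluoromethyl group and is double-bonded to O4. So the ketene's fluorine stands directly on a reacting carbon, while the aldehyde's two fluorines stand one carbon away from C3, on a carbon that takes no part in the bond changes.

Now count neighbours. C9 starts with three and ends with four, the new one being C3. C3 also goes from three to four, the new one being C9. C6 goes from two to three, the new one being O4. O4 goes from one to two, the new one being C6. That makes two new bonds, one carbon-carbon and one carbon-oxygen.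

The product as drawn is a four-membered ring, a beta-lactone, made of three carbons and one oxygen. Going round it, the atoms run C6, C9, C3, O4 and back to C6. The oxygen without a label stays double-bonded to C6, so C6 is the carbonyl carbon of the lactone, and O4 is the ring oxygen. C9 and C3 are drawn with defined configurations, so the product has two neighbouring stereocentres, one bearing the fluorine and one bearing the difluoromethyl group. Every atom of both partners appears in the product, and each hydrogen and fluorine stays on its carbon.

No structure was relaxed in a solvent: each number there rests on single points at the gas-phase geometries and is set against the gas phase; energies are electronic, at B3LYP-D3(BJ)/def2-SVP, the barrier counted from the complex of the two partners; 0.5 kcal/mol or less counts as about the same. The calculation gives this step a barrier of 14.5 kcal/mol in the gas phase. With the conductor-like model, acetonitrile lowers the barrier by 1.0 kcal/mol; toluene lowers it by 0.5 kcal/mol: the second counts as about the same as in the gas phase. With SMD, acetonitrile lowers the barrier by 2.0 kcal/mol; toluene lowers it by 1.4 kcal/mol. For acetonitrile SMD leaves the barrier 1.0 kcal/mol below the conductor-like model's, the larger of the two gaps between the models. Charges are IAO charges. The labelled atoms are the ketene carbons C6 and C9 and the aldehyde atoms C3 and O4, as drawn: C9-C3 forms, C6-O4 forms, C9-C6 drops to a single bond and C3-O4 drops to a single bond. The labelled atoms bear about as much charge, whatever its sign, at the transition state as at the reactant end of the path: within 0.10 e. In every 100 of the 8,461 steps computed alike whose labelled atoms bear about as much charge, signs aside, at the transition state, within 0.10 e, acetonitrile in the conductor-like model lowers the barrier in 54, raises it in 13 and leaves it about the same in 33: this step belongs to the 54 with the lower barrier; in SMD acetonitrile lowers this step's barrier.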